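How close can someone get to the barrier and the transition state of this step with nothing but the drawn structures?

Begin with what the forecaster could see and what it could not. It had the structures, the bonds that change, the level of theory and the medium, and it saw no number from the calculation. The reaction as drawn is `CC(C)/[CH:3]=[S+:6]/[O-:1].Fc1ccc([C:2]#[CH:9])cc1>>CC(C)[C@@H:3]1[S:6][O:1][CH:9]=[C:2]1c1ccc(F)cc1`. The step drawn here, read from left to right, is a 1,3-dipolar cycloaddition of a sulfine (a thiocarbonyl oxide) to an alkyne. Partner A is `CC(C)/[CH:3]=[S+:6]/[O-:1]`, which bears O1, C3 and S6, and partner B is `[CH:9]#[C:2]c1ccc(F)cc1`, which bears C2 and C9.

Read the drawing atom by atom. In partner A, C3 carries an isopropyl group and a hydrogen and is doubly bonded to S6, which bears a formal plus charge. O1 is bonded to S6 and bears a formal minus charge. In partner B, C2 and C9 share a triple bond; C2 carries the fluorophenyl ring and C9 carries a hydrogen. In the product, C3, S6, O1, C9 and C2 make a ring of five atoms. Two bonds form, C3-C2 and O1-C9. C3-S6 drops to a single bond, and C2 and C9 end up joined by a double bond.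

The forecaster reasoned that the alkyne would have to bend away from its linear shape. It reasoned that this bending would push the barrier up. It judged the sulfine a moderately reactive dipole. From these points it guessed a value for the barrier.

The forecaster pictured C3 as the softer, more carbon-like end of the dipole. It thought O1 a poorer donor toward carbon. The forecaster reasoned that the aryl group on C2 would stabilize charge developing there. It expected the oxygen to reach C9 at a longer distance than C3 reaches C2, and it guessed one length for each bond on that footing.

The forecaster expected both new bonds to be partial at the saddle point. It expected the alkyne to have bent appreciably by then and C3 to have begun to pyramidalize. It concluded that the transition state would be central.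

Now the calculation. The saddle point has a single imaginary frequency of 460i cm-1. For the energies, barriers are counted from the separated molecules; unless something else is named they are given in electronic energy, in the gas phase, at ωB97M-V/def2-TZVP//B3LYP-D3(BJ)/def2-SVP. Over the whole step the calculation arrives at a reaction energy in electronic energy between the separate, relaxed molecules of the two sides at ωB97M-V/def2-TZVP//B3LYP-D3(BJ)/def2-SVP in the gas phase that comes to -52.1 kcal/mol. The orbitals of the separated partners come next: the gap from the HOMO of partner B to the LUMO of partner A at B3LYP-D3(BJ)/def2-SVP, 4.6 eV, is smaller than the gap from the HOMO of partner A to the LUMO of partner B at B3LYP-D3(BJ)/def2-SVP, 5.5 eV. Take then the cost of reshaping the two molecules at the saddle point, where the electronic distortion energy of partner B at B3LYP-D3(BJ)/def2-SVP in the gas phase, 10.0 kcal/mol, is smaller than that of partner A, 11.9 kcal/mol. Counting the climb from its parts, the 11.9 kcal/mol of electronic energy to distort partner A, the 10.0 kcal/mol of electronic energy to distort partner B and the electronic interaction energy of -11.6 kcal/mol between them add up to the barrier of 10.3 kcal/mol in electronic energy above the separated molecules at B3LYP-D3(BJ)/def2-SVP in the gas phase. For the barrier itself, the calculation has a 21.7 kcal/mol barrier in electronic energy above the separated molecules at ωB97M-V/def2-TZVP//B3LYP-D3(BJ)/def2-SVP in the gas phase. The blind forecast of 22.0 kcal/mol for the barrier in electronic energy above the separated molecules at ωB97M-V/def2-TZVP//B3LYP-D3(BJ)/def2-SVP in the gas phase lies 0.3 kcal/mol over the calculated value and counts as a hit.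

Turn to the geometry. In the optimised structure we find C3-C2 measuring 2.37 Å at the transition state. The forecast of 2.22 Å for C3-C2 is 0.15 Å shorter than the calculated value and counts as a hit. For the carbon-oxygen pair, the same structure has O1-C9 measuring 1.96 Å. The forecast of 2.38 Å for O1-C9 is 0.42 Å longer than the calculated value. The guess that O1-C9 would be longer than C3-C2 does not hold.

How far have the bonds come? Here the charges are IAO charges and the bond orders are of Wiberg's kind, in the IAO basis, at B3LYP-D3(BJ)/def2-SVP. Along the path the bonds change in one stage. C3-C2 has covered 27% of the way to its product bond order at the transition state, and O1-C9 has covered 35% of the way to its product bond order. Among the bonds already present, the structure shows a bond order of 1.38 for C3-S6, a bond order of 2.41 for C2-C9 and a bond order of 1.11 for S6-O1. On average the two forming bonds stand at 31% of their change in bond order. The blind forecast that the transition state would be central does not hold: this is an early transition state.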